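`CS[c:6]1o[cH:3][cH:8][cH:1]1.O=C(C(F)(F)F)[CH:5]=[CH2:9]`

Two new bonds have to be made here: C6-C9 forms and C3-C5 forms. Nothing is broken outright. The ring partner is `CS[c:6]1o[cH:3][cH:8][cH:1]1`, a five-membered ring with one oxygen, and C6 carries the methylthio group. The other partner is `O=C(C(F)(F)F)[CH:5]=[CH2:9]`, a vinyl ketone whose carbonyl group bears the trifluoromethyl group. C9 is its methylene end and C5 is the carbon next to the carbonyl group.

Reading the drawn structures through to `CS[C@:6]12O[C@H:3]([CH:8]=[CH:1]1)[C@H:5](C(=O)C(F)(F)F)[CH2:9]2`, the rest of the bookkeeping is quickly done. C6-C1 drops to a single bond, C8-C3 drops to a single bond, and C9-C5 drops to a single bond. C1-C8 rises to a double bond. The oxygen stays joined to C6 and C3 and ends up as the bridge of a bicyclic product.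

At the saddle point the reacting atoms C6, C1, C8, C3, C5 and C9 form a ring of six atoms. The located arrangement is endo, with the vinyl ketone s-cis.

For someone planning to use a number like this, the practical questions are plain. How high is the barrier at the level that produced the geometries? What do the other levels say when they are applied as single points to those same optimised structures, saddle point and minima alike? And how much is released on going to the product?

A word on conventions comes before any energy: the level is B3LYP-D3(BJ)/def2-SVP in the gas phase and the energies are given in electronic energy, unless something else is named; a barrier is counted from the separated molecules.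

As for the height of the climb, keeping the structures of the saddle point and of the minima on both sides as B3LYP-D3(BJ)/def2-SVP gave them, the barrier in electronic energy above the separated molecules in the gas phase is 8.4 kcal/mol at B3LYP-D3(BJ)/def2-SVP, 10.7 kcal/mol at M06-2X/6-311+G(d,p) and 13.6 kcal/mol at M06-2X/def2-TZVP.

Now the two sides of the reaction. The geometry's own level gives a reaction energy in electronic energy between the separate, relaxed molecules of the two sides at B3LYP-D3(BJ)/def2-SVP in the gas phase that comes to -11.9 kcal/mol. The next single-point treatment returns a reaction energy in electronic energy between the separate, relaxed molecules of the two sides at M06-2X/6-311+G(d,p)//B3LYP-D3(BJ)/def2-SVP in the gas phase that comes to -15.4 kcal/mol. The remaining one yields a reaction energy in electronic energy between the separate, relaxed molecules of the two sides at M06-2X/def2-TZVP//B3LYP-D3(BJ)/def2-SVP in the gas phase that comes to -12.0 kcal/mol.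

What is left is the difference in the barrier against the geometry's own level, taken in the same order. In electronic energy in the gas phase, the change from B3LYP-D3(BJ)/def2-SVP to M06-2X/6-311+G(d,p)//B3LYP-D3(BJ)/def2-SVP raises the barrier, counted from the separated molecules, by 2.3 kcal/mol. In electronic energy in the gas phase, the change from B3LYP-D3(BJ)/def2-SVP to M06-2X/def2-TZVP//B3LYP-D3(BJ)/def2-SVP raises the barrier, counted from the separated molecules, by 5.2 kcal/mol.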